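Which bonds change in `C=C/[CH:6]=[CH:3]\[CH:2]=[CH:5]/[CH2:8]c1ccc(C)cc1>>C=C[CH2:6]/[CH:3]=[CH:2]\[CH:5]=[CH:8]\c1ccc(C)cc1`, and what does each reacting atom bear once the step is over?

As drawn, from left to right, this step is a [1,5]-sigmatropic hydrogen shift.

One bond has to be made, H8-C6, and one has to be broken, H8-C8. The other changes lie in the carbon chain between these two ends, which runs C8, C5, C2, C3, C6.

The reactant is a conjugated triene with a para-tolyl group on a methylene carbon at one end. Its three double bonds are C5-C2, C3-C6 and the terminal bond of the vinyl group on C6. C8 is the methylene carbon: it bears H8, a second hydrogen and the para-tolyl group, and it is singly bonded to C5. C6 bears one hydrogen and the vinyl group. C5, C2 and C3 each bear one hydrogen and no other substituent. As drawn, C3 and C8 stand cis across C5-C2, and C2 and the vinyl group stand cis across C3-C6.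

C8-C5 rises to a double bond and C2-C3 rises to a double bond, while C5-C2 drops to a single bond and C3-C6 drops to a single bond. The product therefore has a new diene, C3-C2 and C5-C8, attached directly to the para-tolyl ring. C8 now bears one hydrogen and the ring, and C2 and the ring stand trans across C5-C8. C6 is the new methylene carbon, bearing the former H8 and a second hydrogen, and it separates the diene from the vinyl group. C6 and C5 stand cis across C2-C3.

In this class one molecule passes through the saddle point; level, geometries and harmonic frequencies: B3LYP-D3(BJ)/def2-SVP, gas phase; both barriers count from the reactant at its lowest located minimum.

Added here is the change in zero-point energy, the energy that a molecule's vibrations keep even at absolute zero.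

The barrier goes from 35.9 kcal/mol in electronic energy to 32.4 kcal/mol with zero-point energy: by -3.5 kcal/mol.

610 reactions of the class are counted: their median correction is -3.0 kcal/mol, and four of five run from -3.5 kcal/mol to -2.4 kcal/mol.

A margin of 0.6 kcal/mol around the electronic barrier less 3.0 kcal/mol took in at least four in five of these reactions: keep it for a further reaction.

Here: 32.9 kcal/mol with the median correction, 32.4 kcal/mol by the calculation: 0.5 kcal/mol apart, inside the margin.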